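How high is the barrier of the step `COC(=O)[C:10](NC(C)=O)=[CH2:8].FC(F)(F)[C:2](=[O:6])[O:7][OH:4]>>COC(=O)[C@:10]1(NC(C)=O)[CH2:8][O:4]1.FC(F)(F)[C:2]([OH:6])=[O:7]`, and where on the path does its transition state stand?

The forecaster could see the structures, the bonds that change, the level and the medium, and it could see no number of the calculation. The step drawn here, read from left to right, is an epoxidation of an alkene by a peracid (the Prilezhaev reaction). Partner A is `[CH2:8]=[C:10](NC(C)=O)C(=O)OC`, which bears C8 and C10, and partner B is `[O:6]=[C:2]([O:7][OH:4])C(F)(F)F`, which bears H4, C2, O4, O6 and O7. In partner A, C10 carries the ester group and the amide nitrogen, and C8 is the bare methylene end of the double bond. As drawn, C8-O4, C10-O4 and H4-O6 form, while O4-H4 and O4-O7 break, so O4 leaves partner B and closes a ring with C8 and C10.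

The forecaster reasoned that the nitrogen lone pair would push density onto C8 through the double bond. It reasoned that the ester on C10 would pull density away and keep C10 at longer range. From this the forecaster expected an unsymmetric approach of O4, with C8-O4 the shorter contact and C10-O4 the longer one. For the barrier, the forecaster thought the trifluoromethyl group would make the peracid strongly electrophilic and would lower the barrier. It thought the ester would deplete the double bond, and it assumed the amide donation would partly offset this. The forecaster concluded that the barrier from the complex of the two partners would come from a balance of these effects. For the position of the transition state, the forecaster pictured the oxygen-oxygen bond as only partly stretched and the new carbon-oxygen bonds as still long. It reasoned that the proton shift and the oxygen-oxygen cleavage would already be substantially under way, and it concluded that the transition state would be central.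

The answer begins with the geometry. The transition state located has the s-trans shape: the oxygen of the non-reacting carbonyl group on C10 lies on the side of its bond to C10 away from the double bond C8-C10. This saddle point has a single imaginary frequency of 410i cm-1. At the methylene end, the optimised structure has C8-O4 at 2.10 Å at the transition state. The forecast of 2.00 Å for C8-O4 turned out 0.10 Å too short, which counts as a hit. At the substituted carbon, the computed contact is C10-O4 at 2.33 Å. The forecast of 2.45 Å for C10-O4 turned out 0.12 Å too long, which counts as a hit. The ring of the product closes with C8-O4 at 1.44 Å at the product end of the path and C10-O4 at 1.46 Å. The oxygen-oxygen bond starts from O4-O7 at 1.43 Å at the reactant end of the path and stands at O4-O7 at 1.78 Å at the transition state. On the side of the migrating hydrogen, H4-O6 at the transition state, 1.83 Å, is longer than O4-H4, 0.99 Å. In the motion across the saddle point, C8-O4 makes up 46% of the stretching of the several forming and breaking bonds in the imaginary mode, and O4-O7 makes up 33% of the stretching of the several forming and breaking bonds in the imaginary mode.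

The energies come next. Unless something else is named, barriers are counted from the complex of the two partners and given in enthalpy, in the gas phase, at ωB97M-V/def2-TZVP//B3LYP-D3(BJ)/def2-SVP. Between the frontier orbitals of the two partners, the gap from the HOMO of partner A to the LUMO of partner B at B3LYP-D3(BJ)/def2-SVP, 4.9 eV, is smaller than the gap from the HOMO of partner B to the LUMO of partner A at B3LYP-D3(BJ)/def2-SVP, 7.3 eV. The cost of the saddle point divides between the partners and their contact: the 2.4 kcal/mol of electronic energy to distort partner A, the 22.0 kcal/mol of electronic energy to distort partner B and the electronic interaction energy of -21.0 kcal/mol between them add up to the barrier of 3.4 kcal/mol in electronic energy above the separated molecules at B3LYP-D3(BJ)/def2-SVP in the gas phase. The calculation gives a -48.9 kcal/mol reaction energy at ωB97M-V/def2-TZVP//B3LYP-D3(BJ)/def2-SVP in the gas phase, in enthalpy, between the minima at the two ends of the path. For the climb itself, the computed value is a barrier of 24.3 kcal/mol at ωB97M-V/def2-TZVP//B3LYP-D3(BJ)/def2-SVP in the gas phase, in enthalpy, above the complex of the two partners. The blind forecast of 14.0 kcal/mol for the barrier in enthalpy above the complex of the two partners at ωB97M-V/def2-TZVP//B3LYP-D3(BJ)/def2-SVP in the gas phase turned out 10.3 kcal/mol too low.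

What remains is the position of the transition state on the path. The bond orders are of Wiberg's kind, in the IAO basis and the charges are IAO charges, at B3LYP-D3(BJ)/def2-SVP. The saddle point carries C8-O4 with a bond order of 0.30 at the transition state, C10-O4 with a bond order of 0.13 and O4-O7 with a bond order of 0.55. In the acid part of partner B, the computed structure has O7-C2 with a bond order of 1.31 and C2-O6 with a bond order of 1.64. Partner A has given up 0.34 e of charge at the transition state, and partner B has taken up 0.34 e of charge at the transition state. C8-O4 has covered 33% of the way to its product bond order at the transition state, and C10-O4 has covered 15% of the way to its product bond order. O4-O7 has covered 43% of the way to its product bond order, and H4-O6 has covered 11% of the way to its product bond order. O4-H4 has covered -8% of the way to its product bond order. The proton shift is thus less advanced at the transition state than the forecaster expected. The several forming and breaking bonds have made 19% of their change in bond order on average. The structure has a synchronicity of 0.49 at the transition state. The path runs in two stages through a single transition state, with no minimum between them. The blind forecast that the transition state would be central does not hold: the transition state is early.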